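`C/[N:9]=[CH:7]/[C:8](C1CCC1)=[C:3](C)[CH3:5]>>C[NH:9]/[CH:7]=[C:8](/C1CCC1)[C:3](C)=[CH2:5]`

`C/[N:9]=[CH:7]/[C:8](CC#N)=[C:3](C)[CH3:5]>>C[NH:9]/[CH:7]=[C:8](/CC#N)[C:3](C)=[CH2:5]`

Taken from left to right as drawn, each of the two reactions is a [1,5] sigmatropic shift of hydrogen from a methyl group, cis to the imine carbon and facing the lone pair of nitrogen, to the nitrogen of a 1-azadiene, giving a dienamine.

Swap one group and you go from one drawing to the other: the cyclobutyl member has a cyclobutyl ring on C8, and the cyanomethyl member has a cyanomethyl group on that same carbon. On the left-hand side of each reaction I see the azadiene: a double bond from N9 to C7, a double bond from C8 to C3, and two methyl groups on C3, one of them C5 with its hydrogen H5. On the right-hand side stands the dienamine, with the former H5 on N9 and a methylene end, C5, on C3. The changes are the same for both members. H5-N9 forms and H5-C5 breaks. C5-C3 rises to a double bond, and C8-C7 rises to a double bond. C3-C8 drops to a single bond, and C7-N9 drops to a single bond. The changed group stands directly on C8 on both sides, an atom whose bonds change. In the cyclobutyl member a ring carbon is attached to C8; in the cyanomethyl member a methylene is attached there, with the cyano group one carbon beyond it.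

The structures of reactants and products were optimised once, at B3LYP-D3(BJ)/def2-SVP, and their harmonic frequencies come from that level too; the reaction energies compared come from the single level B3LYP-D3(BJ)/def2-SVP, for the gas phase; one definition serves both members: right-hand side less left-hand side, taken between the reactant and the product, each at its lowest located minimum; two reaction energies within 1.0 kcal/mol of each other are too close to call; otherwise the more negative one is named as the lower; each free energy is that of ideal gases at 1 atm and 298.15 K.

The cyclobutyl member's reaction energy in electronic energy amounts to 1.5 kcal/mol, the cyanomethyl member's to 5.4 kcal/mol: the cyclobutyl member is lower in reaction energy by 3.9 kcal/mol.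

For the reaction energy in free energy the calculation returns 3.8 kcal/mol for the cyclobutyl member and 6.7 kcal/mol for the cyanomethyl member: the cyclobutyl member is lower in reaction energy by 2.9 kcal/mol.

The cyanomethyl member's reaction energy less the cyclobutyl member's equals the energy of an exchange on paper, in which the cyanomethyl member's reaction runs forwards and the cyclobutyl member's backwards.

On going from electronic energy to free energy the reaction energy of the cyclobutyl member shifts by +2.3 kcal/mol, the one of the cyanomethyl member by +1.3 kcal/mol: the difference goes from +3.9 kcal/mol to +2.9 kcal/mol, a change of 1.0 kcal/mol.

Within the class (146 counted pairs from 120 reactions), signs aside, the median is 1.1 kcal/mol for a reaction energy's shift and 0.5 kcal/mol for a difference's change, and 0.9 kcal/mol bounds the change in eight pairs out of ten; 95 pairs can be ranked in electronic energy, and in free energy the ranking is unchanged in 80, reversed in none and lost, as too close, in 15; the pairs counted for the class include this pair.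

On a further pair from this class, estimate the difference in free energy by the one in electronic energy; eight times out of ten the two lie within 0.9 kcal/mol; the ranking is kept in 80 of 95 ranked pairs; for a single reaction energy the median shift is 1.1 kcal/mol: at least twice a difference's 0.5 kcal/mol; the accuracy of the harmonic treatment is not what these counts test.

This pair: a change of 1.0 kcal/mol in the difference, outside the 0.9 kcal/mol that covers eight pairs in ten; and the cyclobutyl member keeps the lower reaction energy from electronic energy to free energy.

How often such an estimate holds was counted on some computed cases of the class; for further cases it may hold less often.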